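How does the step `O=[C:1]=[C:8](F)F.FC(F)[C:4]#[CH:3]>>O=[C:1]1[C:8](F)(F)[CH:3]=[C:4]1C(F)F` run, bond by bond, and how high is its barrier? Two fluorine atoms sit on C8, which is doubly bonded to C1, and C1 carries the oxygen atom. In the other molecule, C3 bears a hydrogen atom and C4 bears the difluoromethyl group. The step drawn here, read from left to right, is a [2+2] cycloaddition of a ketene with an alkyne to a cyclobutenone. Partner A is `O=[C:1]=[C:8](F)F`, which bears C1 and C8, and partner B is `[CH:3]#[C:4]C(F)F`, which bears C3 and C4.

C8-C3 and C1-C4 are the new bonds. C8-C1 drops to a single bond, and C4-C3 goes from a triple to a double bond. The drawn product is a four-membered ring. Three things remain to be settled: how far has each new bond come at the saddle point, which partner supplies electrons on the way there, and what does it cost to bend each partner into shape?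

Start with the geometry: the optimised structure has 2.81 Å for C8-C3 and 1.96 Å for C1-C4 at the transition state. Next come the bond orders, and here the charges are IAO charges and the bond orders are of Wiberg's kind, in the IAO basis. Which of the two new bonds has come further? The bond order of C1-C4 at the transition state, 0.34, is larger than that of C8-C3, 0.10. Measured along the path, C1-C4 has made 34% of its change in bond order at the transition state, while C8-C3 has made 11% of its change in bond order. As for the sequence, along the path C1-C4 changes before C8-C3, and the path runs in two stages through a single transition state, with no minimum between them. The two bonds already present in the reactants show a bond order of 1.46 for C8-C1 at the transition state and a bond order of 2.51 for C4-C3.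

Where does this point lie between reactants and product? On average the two forming bonds stand at 22% of their change in bond order, and the saddle point is early.

Which partner supplies the electrons? Partner B has given up 0.16 e of charge at the transition state, and partner A has taken up 0.16 e of charge at the transition state. Energies are given in electronic energy at B3LYP-D3(BJ)/def2-SVP in the gas phase and a barrier is counted from the separated molecules, unless something else is named. Among the frontier orbitals of the two molecules, the gap from the HOMO of partner A to the LUMO of partner B, 6.5 eV, is larger than the gap from the HOMO of partner B to the LUMO of partner A, 5.7 eV.

What remains is the cost of reaching the saddle point. Splitting that cost into bending the partners and their attraction for each other, the 13.2 kcal/mol of electronic energy to distort partner A, the 3.5 kcal/mol of electronic energy to distort partner B and the electronic interaction energy of -11.1 kcal/mol between them add up to the barrier of 5.6 kcal/mol in electronic energy above the separated molecules at B3LYP-D3(BJ)/def2-SVP in the gas phase. Where does the step end? The calculation closes it with a reaction energy of -73.5 kcal/mol at B3LYP-D3(BJ)/def2-SVP in the gas phase, in electronic energy, between the separate, relaxed molecules of the two sides.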